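`O=[c:9]1[o:8][c:4](-c2ccc(Cl)cc2)[n:5][s:6]1`

When the 4-chlorophenyl group on C4 of this ring is swapped for a 4-nitrophenyl group, what happens to the barrier?

Take the drawn ring of the 4-chlorophenyl member: `O=[c:9]1[o:8][c:4](-c2ccc(Cl)cc2)[n:5][s:6]1`. It is a five-membered ring of C4, N5, S6, C9 and O8. C9 sits between O8 and S6 and carries an oxygen outside the ring. C4 sits between O8 and N5 and bears the aryl group. The 4-nitrophenyl member has the same ring, `O=[c:9]1[o:8][c:4](-c2ccc([N+](=O)[O-])cc2)[n:5][s:6]1`, and the one difference lies in that aryl group. The varied group stands directly on a reacting atom, C4; its chlorine or nitro end sits at the far side of the benzene ring, further off.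

Now the reaction as drawn: `O=[c:9]1[o:8][c:4](-c2ccc(Cl)cc2)[n:5][s:6]1>>O=[C:9]=[O:8].Clc1ccc([C:4]#[N+:5][S-:6])cc1`. C4-O8 breaks and S6-C9 breaks, C9-O8 rises to a double bond, and carbon dioxide leaves. What stays behind is the chain of C4, N5 and S6 on the aryl group, with C4 and N5 drawn with a triple bond.

From these structures alone, what should the swap do? The forecaster reasoned that C4 would acquire some positive character as C4-O8 stretched. It reasoned that a group feeding density toward C4 should relieve that deficit, and that a group pulling density out of the ring would oppose it. The forecaster judged chlorine to be close to neutral overall and the nitro group strongly withdrawing. It argued that the closed reactant would have no such deficit to relieve, so the nitro group should raise the transition state relative to the reactant. It expected the effect to be attenuated through the benzene ring. The forecaster expected the 4-chlorophenyl member to have the lower barrier, and it guessed how wide the gap would be.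

Barriers are counted from the reactant at its lowest located minimum; unless something else is named they are given in electronic energy, in the gas phase, at ωB97M-V/def2-TZVP//B3LYP-D3(BJ)/def2-SVP. On the order of the two members, the blind forecast that the 4-chlorophenyl member would have the lower barrier holds: the barrier in electronic energy above the reactant at its lowest located minimum at ωB97M-V/def2-TZVP//B3LYP-D3(BJ)/def2-SVP in the gas phase for the 4-chlorophenyl member, 42.0 kcal/mol, is lower than that for the 4-nitrophenyl member, 43.5 kcal/mol. The blind forecast of 1.2 kcal/mol for the gap by which the 4-chlorophenyl member would lie below the other, both barriers taken in electronic energy above the reactant at its lowest located minimum at ωB97M-V/def2-TZVP//B3LYP-D3(BJ)/def2-SVP in the gas phase, came out 0.3 kcal/mol too small, which counts as a hit. For the swap on C4 itself, the barrier in electronic energy above the reactant at its lowest located minimum at ωB97M-V/def2-TZVP//B3LYP-D3(BJ)/def2-SVP in the gas phase of the 4-nitrophenyl member lies 1.5 kcal/mol above that of the 4-chlorophenyl member.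

Now look at each transition state in turn. By bond order is meant the Wiberg bond order in the IAO basis, by charge the IAO charge, at B3LYP-D3(BJ)/def2-SVP. The group stands on C4. The bond to ask about there is C4-O8, then S6-C9. Setting these two breaking bonds against each other in each member, C4-O8 is further along than S6-C9 at the transition state of the 4-chlorophenyl member, and at the transition state of the 4-nitrophenyl member, C4-O8 is further along than S6-C9. Across the two members, the two members are about the same in the mean share of their change in bond order that the two breaking bonds have made, the charge on C4, the charge on S6, the charge on C9, the charge on O8 and the synchronicity, all at the transition state. Along the path, the transition state is late in both members.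

At the end of the step, where carbon dioxide has left, the reaction energy in electronic energy between the separate, relaxed molecules of the two sides at ωB97M-V/def2-TZVP//B3LYP-D3(BJ)/def2-SVP in the gas phase for the 4-chlorophenyl member, 22.3 kcal/mol, and that for the 4-nitrophenyl member, 22.8 kcal/mol, are about the same. One last comparison concerns the barriers again: the barrier in electronic energy above the reactant at its lowest located minimum at B3LYP-D3(BJ)/def2-SVP in the gas phase for the 4-chlorophenyl member, 34.2 kcal/mol, and that for the 4-nitrophenyl member, 35.0 kcal/mol, are about the same.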